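`[H]/N=C/[N+:1](N)([O-:6])[CH:4]=C`

Two bonds change in this step: C4-O6 forms and N1-C4 breaks. In the starting material `[H]/N=C/[N+:1](N)([O-:6])[CH:4]=C`, N1 is a four-bonded nitrogen with a formal positive charge. It holds the oxide oxygen O6, an amino group, the carbon of an imine unit and the vinyl carbon C4. In the product `[H]/N=C/[N:1](N)[O:6][CH:4]=C`, the vinyl group hangs on O6, and N1 is a neutral nitrogen with three bonded neighbours. The vinyl carbon therefore moves from nitrogen to the neighbouring oxygen, and N1, O6 and C4 make up a ring of three atoms at the transition state.

How far does C4 have to lean over toward O6, and how much of its hold on N1 has it given up by then? The optimised reactant has an N1-C4 distance of 1.48 Å at the reactant end of the path. The saddle point shows C4-O6 at 1.70 Å and N1-C4 at 1.54 Å at the transition state. For scale, the finished O-vinylhydroxylamine has a C4-O6 distance of 1.37 Å at the product end of the path.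

Distances alone do not tell how much bonding is there. For what comes next, charges are IAO charges and bond orders are Wiberg bond orders in the IAO basis, at B3LYP-D3(BJ)/def2-SVP. The computed structure has C4-O6 with a bond order of 0.48 at the transition state and N1-C4 with a bond order of 0.72. Which of the two changes has come further? In the calculation, at the transition state, C4-O6 is further along than N1-C4. As for where the saddle point lies between the two ends, this is an early transition state.

Does the oxide oxygen give up negative charge as it reaches for carbon? The charges come out as -0.65 e on O6 at the reactant end of the path and -0.47 e on O6 at the transition state.

What does the shift cost, and where does it end? On the energies, the level is ωB97M-V/def2-TZVP//B3LYP-D3(BJ)/def2-SVP in the gas phase and the energies are given in electronic energy, unless something else is named; a barrier is counted from the minimum at the reactant end of the path. The calculation gives a barrier in electronic energy above the minimum at the reactant end of the path at ωB97M-V/def2-TZVP//B3LYP-D3(BJ)/def2-SVP in the gas phase that comes to 33.4 kcal/mol. The step ends with a reaction energy of -22.3 kcal/mol in electronic energy between the minima at the two ends of the path at ωB97M-V/def2-TZVP//B3LYP-D3(BJ)/def2-SVP in the gas phase.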